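The ring of atoms in which the bonds change has six members at the saddle point, and you can trace them in the reaction as drawn: `C[S@](=O)[CH2:5][CH2:6][O:1][C:9](C)=[O:8]>>C[C:9]([OH:8])=[O:1].C[S@](=O)[CH:5]=[CH2:6]`. As drawn, from left to right, this step is an ester pyrolysis (syn elimination of an acid from a carboxylic or carbonic ester).

Which atoms make up that ring? Go round it with me: H5, C5, C6, O1, C9, O8, and back to H5. Neither the reactant nor either product has a ring as drawn.

What is the reactant? It is an ester of acetic acid. C9 is the carbonyl carbon, and it bears a methyl group, the doubly bonded oxygen O8 and the singly bonded oxygen O1. O1 joins C9 to the methylene carbon C6, which carries two hydrogens. C6 is bonded to a second methylene carbon, C5. And what sits on C5? It has two hydrogens, one of them H5, and a sulfinyl group: a sulfur atom bearing one oxygen and one methyl group.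

Now, which bonds change? Take the ester side. The H5-O8 bond forms, C9-O8 drops to a single bond and O1-C9 rises to a double bond. You now have acetic acid, in which O8 is the hydroxyl oxygen and O1 is the carbonyl oxygen. Now take the other side. H5-C5 breaks, C6-O1 breaks and C5-C6 rises to a double bond. That new double bond is the vinyl group of the second product, with the sulfinyl group and one hydrogen on C5 and two hydrogens on C6.

What stays as it was? The methyl group on C9 and the whole sulfinyl group keep all their bonds, and the sulfur stereocentre is drawn the same on both sides.

Counted from the reactant at its lowest located minimum; in this class one molecule passes through the saddle point; all at B3LYP-D3(BJ)/def2-SVP, geometries and harmonic frequencies too, as an ideal gas at 298.15 K and 1 atm. A Gibbs free energy of activation adds to the electronic barrier the changes in zero-point energy, thermal enthalpy and, times minus the temperature, entropy. In electronic energy 45.1 kcal/mol, in free energy 40.4 kcal/mol: this reaction's correction comes to -4.7 kcal/mol. The entropy term alone comes to -0.4 kcal/mol: a single molecule keeps its translation and nearly all its rotation on the way to the saddle point. 208 reactions of the class are counted: their median correction is -4.8 kcal/mol, and four of five run from -5.8 kcal/mol to -3.8 kcal/mol; here it lies inside that range. Taking 4.8 kcal/mol off the electronic barrier of each of these reactions gave the one in free energy to within 1.0 kcal/mol in at least four cases in five: the margin to keep. For this reaction the median correction gives 40.3 kcal/mol, the computed barrier 40.4 kcal/mol: a gap of 0.1 kcal/mol, inside the margin.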